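Question: what is the barrier of the step `C[N:1]1[CH2:9][C@@:3](C)(C2CCC2)[C:6]1=O>>C[N:1]=[C:6]=O.C[C:3](C1CCC1)=[CH2:9]`, and which numbers can the word barrier stand for?

C3-C6 and C9-N1 have to break, and no bond forms between atoms that were apart in the reactant. C3-C9 rises to a double bond, and N1-C6 rises to a double bond. The reactant `C[N:1]1[CH2:9][C@@:3](C)(C2CCC2)[C:6]1=O` holds a four-membered ring. N1 bears a methyl group, C3 bears a methyl group and a cyclobutyl group, C9 is a methylene carbon, and C6 carries the carbonyl oxygen. Cutting the two bonds leaves `C[N:1]=[C:6]=O`, with N1, C6 and the oxygen in one chain, and `[CH2:9]=[C:3](C)C1CCC1`, with C3 and C9 as its alkene carbons. The step drawn here, read from left to right, is a [2+2] cycloreversion of a beta-lactam to an alkene and an isocyanate.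

Three questions stay open. How high does the saddle point stand above the reactant? How far does that number move from one kind of energy to the next? Where does the step end?

Throughout, the level is ωB97M-V/def2-TZVP//B3LYP-D3(BJ)/def2-SVP in the gas phase, the energies are given in electronic energy and a barrier is counted from the reactant at its lowest located minimum, unless something else is named. Starting from the bare electronic energy, the calculation finds a barrier that comes to 61.4 kcal/mol above the reactant at its lowest located minimum, in electronic energy at ωB97M-V/def2-TZVP//B3LYP-D3(BJ)/def2-SVP in the gas phase. The zero-point vibrations enter next. With them the saddle point carries a barrier that comes to 58.1 kcal/mol above the reactant at its lowest located minimum, in electronic energy with zero-point energy at ωB97M-V/def2-TZVP//B3LYP-D3(BJ)/def2-SVP in the gas phase.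

The enthalpy of activation is the enthalpy difference between the saddle point and the reactant: the energy needed to reach the saddle point at constant pressure, with zero-point and thermal vibrational energy included. For this step the enthalpy of activation amounts to a barrier that comes to 58.6 kcal/mol above the reactant at its lowest located minimum, in enthalpy at ωB97M-V/def2-TZVP//B3LYP-D3(BJ)/def2-SVP in the gas phase.

Free energy comes next, and its harmonic treatment yields a barrier that comes to 56.6 kcal/mol above the reactant at its lowest located minimum, in free energy (harmonic, 1 atm) at ωB97M-V/def2-TZVP//B3LYP-D3(BJ)/def2-SVP in the gas phase. Does the treatment of the low modes shift that number? The treatment after Grimme gives a barrier that comes to 57.4 kcal/mol above the reactant at its lowest located minimum, in free energy (low modes after Grimme, 1 atm) at ωB97M-V/def2-TZVP//B3LYP-D3(BJ)/def2-SVP in the gas phase. Does the standard state shift either free energy? For the harmonic treatment the change of standard state leaves a barrier that comes to 56.6 kcal/mol above the reactant at its lowest located minimum, in free energy (harmonic, 1 M) at ωB97M-V/def2-TZVP//B3LYP-D3(BJ)/def2-SVP in the gas phase. For the Grimme treatment the same change leaves a barrier that comes to 57.4 kcal/mol above the reactant at its lowest located minimum, in free energy (low modes after Grimme, 1 M) at ωB97M-V/def2-TZVP//B3LYP-D3(BJ)/def2-SVP in the gas phase.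

Where does the step end? The reaction shows a reaction energy that comes to 11.7 kcal/mol between the minima at the two ends of the path, in electronic energy at B3LYP-D3(BJ)/def2-SVP in the gas phase. The step carries a reaction energy that comes to 13.6 kcal/mol between the minima at the two ends of the path, in electronic energy at ωB97M-V/def2-TZVP//B3LYP-D3(BJ)/def2-SVP in the gas phase.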